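The forecaster had the drawn structures and the list of bonds that change. It had no energy and no distance from the calculation.

The step as drawn is `[NH2+:10](CCC)[C@:8](C(C)(C)CCCOc1ccc(cc1)/C=C/c1ccncc1)(OCC(F)(F)F)[O-:2].c1ccc[nH:5][c:9]1=[O:4]>>c1c(OCCCC([C@@:8]([OH:2])([NH:10]CCC)OCC(F)(F)F)(C)C)ccc(c1)/C=C/c1ccncc1.[OH:4][c:9]1[n:5]cccc1`. The step is a proton relay by way of 2-pyridone that turns a zwitterionic tetrahedral adduct into the neutral form.

Counting atoms on the drawing is the part anyone can do at the desk. The substrate carries a positive charge on N10 and a negative charge on O2, and both atoms sit on C8. C8 also bears a trifluoroethoxy group and a long chain carrying a styrylpyridine arm. The pyridone brings H5 on its ring nitrogen N5 and a carbonyl oxygen O4 on C9. Two bonds form, O2-H5 and H10-O4, and two break, N10-H10 and N5-H5. So H10 goes from N10 to O4, and H5 goes from N5 to O2. On the product side N10 is a neutral amine nitrogen, O2 is a hydroxyl oxygen, and the ring is a hydroxypyridine with the former H10 on O4.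

The forecaster reasoned that the separated charges would be very costly in the gas phase. It concluded that neutralising them should give a low transition state. The forecaster thought that the heavy atoms would need to move only a small amount. It judged the alkoxide oxygen O2 to be the strongest base present and the ring N5-H5 to be fairly acidic. H5 should therefore go first, and N5-H5 should be clearly stretched at the saddle point. The forecaster expected H10 to move only once O4 had gained electron density, and N10-H10 should be stretched only a small amount. The forecaster concluded with a figure for the barrier and a length for each of these two bonds.

What does the calculation say once those guesses are on the table? Behind both geometries and energies stands the neural network potential OrbMol v2. Barriers count from the path's first minimum, in gas-phase electronic energy; in that minimum the molecules form a single complex.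

So what is the barrier? The climb comes out as a 4.0 kcal/mol barrier. The blind forecast of 2.5 kcal/mol for the barrier proved 1.5 kcal/mol too low. The step as drawn carries a -3.5 kcal/mol reaction energy, between the two end minima, the products staying together as one complex. The barrier is counted from a single arrangement and conformer of the partners, and a lower one may exist.

Now the two new bonds to the oxygens. The saddle point shows O2-H5 measuring 1.16 Å at the saddle point and an H10-O4 distance of 1.49 Å at the transition state. In the products the computation shows O2-H5 of length 0.99 Å at the product end of the path and an H10-O4 distance of 1.00 Å at the path's end.

How far have the bonds changed at the saddle point? GFN2-xTB gave the bond orders, of Wiberg's kind. For the two new bonds the saddle point has O2-H5 with a bond order of 0.49 at the saddle point and H10-O4 with a bond order of 0.19. At C8 the transition state shows C8-O2 with a bond order of 1.13 and C8-N10 with a bond order of 0.83. In the ring the computation yields O4-C9 with a bond order of 1.38. The two bonds that break come next, with N10-H10 with a bond order of 0.70 and N5-H5 with a bond order of 0.38.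

Their lengths remain. On the ammonium side the optimised reactant has N10-H10 of length 1.04 Å at the start of the path, and the saddle point has an N10-H10 distance of 1.10 Å in the transition state. The guess of 1.15 Å for N10-H10 lay 0.05 Å too long. On the ring side the reactant has N5-H5 at 1.05 Å at the path's reactant end, and the saddle point has an N5-H5 length of 1.33 Å in the transition state. The forecast of 1.30 Å for N5-H5 lay 0.03 Å too short. The potential approximates ωB97M-V in def2-TZVPD. The energy of the saddle point was lowered by three tenths of a kcal/mol, a correction fitted to DFT on similar steps. Electronic energies contain no zero-point energy, while a hydrogen moves in this step.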